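Let us start with what we have drawn on the board and keep our eyes on the reacting atoms. On the left stands `C/[N+:9]([CH2-:8])=[CH:1]/[C:3](C)=O`: C1 carries an acetyl group and one hydrogen, C8 is a methylene end with the formal negative charge, and N9, with its methyl group and formal positive charge, stands between them. Beside it stands `COB(OC)[C:6]#[CH:2]`: C6 carries a dimethoxyboryl group, C2 carries one hydrogen, and a triple bond joins the two. So each partner brings one substituted carbon and one unsubstituted carbon, and two pairings are open to us.

On the path we call substituted carbon at unsubstituted carbon, drawn as `C/[N+:9]([CH2-:8])=[CH:1]/[C:3](C)=O.COB(OC)[C:6]#[CH:2]>>COB(OC)[C:6]1=[CH:2][C@@H:1]([C:3](C)=O)[N:9](C)[CH2:8]1`, C1-C2 forms and C8-C6 forms. On the path we call substituted carbon at substituted carbon, drawn as `C/[N+:9]([CH2-:8])=[CH:1]/[C:3](C)=O.COB(OC)[C:6]#[CH:2]>>COB(OC)[C:6]1=[CH:2][CH2:8][N:9](C)[C@@H:1]1[C:3](C)=O`, C1-C6 forms and C8-C2 forms. Each path makes two new bonds, and each product holds a five-membered ring. In `COB(OC)[C:6]1=[CH:2][CH2:8][N:9](C)[C@@H:1]1[C:3](C)=O` the carbons C1 and C6 are neighbours in the ring, and in `COB(OC)[C:6]1=[CH:2][C@@H:1]([C:3](C)=O)[N:9](C)[CH2:8]1` the carbon C2 stands between them. C2-C6 is a triple bond in the alkyne and a double bond in each product, and C1-N9 is a double bond in the left-hand molecule and a single bond in each product.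

What might the structures alone tell us about this fork? The forecaster reasoned that the acetyl group would deplete the filled-orbital coefficient at C1. It reasoned that C8 would be the more nucleophilic end. The forecaster thought that the empty orbital on boron would polarize the triple bond and make C2 the electrophilic site. Negative charge arriving at C6 would then be taken up by boron. The forecaster expected that contact would start between C8 and C2 and that C1 would close onto C6. The forecaster expected that the substituted carbon at substituted carbon path would have the lower barrier.

Unless something else is named, barriers are counted from the separated molecules and given in electronic energy, in the gas phase, at ωB97M-V/def2-TZVP//B3LYP-D3(BJ)/def2-SVP. Now the barriers. The blind forecast that the substituted carbon at substituted carbon path would have the lower barrier does not hold: the barrier in electronic energy above the separated molecules at ωB97M-V/def2-TZVP//B3LYP-D3(BJ)/def2-SVP in the gas phase on the substituted carbon at unsubstituted carbon path, 1.2 kcal/mol, and that on the substituted carbon at substituted carbon path, 0.4 kcal/mol, are about the same.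

We turn to the saddle points themselves. Both transition states have the s-cis shape, with the oxygen of the non-reacting carbonyl group on C1 on the same side of its bond to C1 as the double bond C1-N9. The charges are IAO charges and the bond orders are of Wiberg's kind, in the IAO basis, at B3LYP-D3(BJ)/def2-SVP. In the calculation, for the pairing of C1 with C2, C1-C2 has made 34% of its change in bond order at the transition state of the substituted carbon at unsubstituted carbon path, and C8-C6 has made 24% of its change in bond order. For the other pairing, C1 with C6 and C8 with C2, the computed structure tells us that C1-C6 has made 13% of its change in bond order at the transition state of the substituted carbon at substituted carbon path, and C8-C2 has made 34% of its change in bond order. Setting the two new bonds of this second saddle point side by side, at the transition state of the substituted carbon at substituted carbon path, C8-C2 is further along than C1-C6. And where do the saddle points stand on the way from reactants to products? The transition state is early in both paths.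

Back to the two heights on the board. The barrier in electronic energy above the separated molecules at ωB97M-V/def2-TZVP//B3LYP-D3(BJ)/def2-SVP in the gas phase of the substituted carbon at substituted carbon path and that of the substituted carbon at unsubstituted carbon path lie 0.8 kcal/mol apart, which counts as about the same. The substituted carbon at substituted carbon path and the substituted carbon at unsubstituted carbon path lie too close to name a winner.

What do the two ends of the left-hand molecule look like at these saddle points? For the end with the acetyl group, the charge on C1 at the transition state of the substituted carbon at unsubstituted carbon path, -0.15 e, is more positive than that at the transition state of the substituted carbon at substituted carbon path, -0.18 e. For the methylene end, the charge on C8 at the transition state of the substituted carbon at unsubstituted carbon path, -0.18 e, and that at the transition state of the substituted carbon at substituted carbon path, -0.19 e, are about the same.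

Now the products, whose energies the calculation also supplies. The reaction energy in electronic energy between the separate, relaxed molecules of the two sides at ωB97M-V/def2-TZVP//B3LYP-D3(BJ)/def2-SVP in the gas phase on the substituted carbon at unsubstituted carbon path, -66.0 kcal/mol, and that on the substituted carbon at substituted carbon path, -65.9 kcal/mol, are about the same. One more pair of barriers belongs on the board. The barrier in electronic energy above the separated molecules at B3LYP-D3(BJ)/def2-SVP in the gas phase on the substituted carbon at unsubstituted carbon path, -2.6 kcal/mol, is higher than that on the substituted carbon at substituted carbon path, -5.9 kcal/mol.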